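`C[N:8]=[N+:3]=[N-:2].c1coc(C[C:5]#[CH:9])n1>>C[n:8]1[n:3][n:2][c:5](Cc2ncco2)[cH:9]1`

`C=CC[N:8]=[N+:3]=[N-:2].c1coc(C[C:5]#[CH:9])n1>>C=CC[n:8]1[n:3][n:2][c:5](Cc2ncco2)[cH:9]1`

As drawn, from left to right, either reaction is a 1,3-dipolar cycloaddition of an azide to an alkyne.

The single change between the two reactions is the group on N8 of the azide: a methyl group in the methyl member, an allyl group in the allyl member. N8 is one end of a new bond, and the varied group therefore sits directly on a reacting atom. In the allyl member, a methylene carbon joins that group to N8, and the terminal carbon-carbon double bond lies outside the reacting atoms and appears unchanged in the product. Each azide has an unbranched chain of three nitrogens, N8, N3 and N2, with N2 at its free end. Both members share one alkyne partner: C9 is the terminal carbon and bears hydrogen, while C5 carries a methylene group linked to an oxazole, a ring of five atoms containing oxygen and nitrogen. Two bonds form, N8-C9 and N2-C5, and no bond breaks as drawn. The products are triazoles, with a ring of five atoms made up of N8, N3, N2, C5 and C9. In each, N8 bears the varied group, C5 bears the oxazolylmethyl group, and C9 bears hydrogen.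

The zero of both barriers is the separated molecules; the energies in both media rest on the geometries optimised in the gas phase; at 1.0 kcal/mol or less a gap counts as too close to call; every barrier below is an electronic energy at B3LYP-D3(BJ)/def2-SVP. For the methyl member the barrier in the gas phase is 13.6 kcal/mol, for the allyl member it is 12.0 kcal/mol; the allyl member's is the lower by 1.6 kcal/mol. In a conductor-like polarizable continuum model of acetonitrile the calculation gives 15.6 kcal/mol for the methyl member and 14.2 kcal/mol for the allyl member: the two lie 1.4 kcal/mol apart, and the allyl member has the lower barrier. Set against the gas phase, the conductor-like model of acetonitrile moves the methyl member's barrier by +2.0 kcal/mol and the allyl member's by +2.2 kcal/mol; the gap, the allyl member's barrier less the methyl member's, goes from -1.6 kcal/mol to -1.4 kcal/mol: a move of 0.2 kcal/mol. With 420 pairs of 327 reactions of this class counted, the median size of a barrier's move is 2.0 kcal/mol, that of a gap's move 0.3 kcal/mol; 0.8 kcal/mol or less is the move of eight gaps in ten; counted over the 226 pairs whose gap is called in the gas phase: the same order in the conductor-like model of acetonitrile in 185, the other order in none, too close to call in 41; the count takes in this pair too. With a further pair of the class in view, the estimate of the gap in the conductor-like model of acetonitrile is the gap in the gas phase, to within 0.8 kcal/mol in eight cases of ten; a barrier by itself moves by 2.0 kcal/mol in the median, at least twice as far as a gap (0.3 kcal/mol); the 0.8 kcal/mol comes from the spread of the gaps' moves and says nothing of the error of the continuum model. Here the gap moves by 0.2 kcal/mol, which is within the allowance of 0.8 kcal/mol; the order of the two holds, with the allyl member the lower in the gas phase as in the conductor-like model of acetonitrile.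

How often such an estimate holds was counted on some computed cases of the class; for further cases it may hold less often.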